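`[N-:5]=[N+:3]=[O:6].C[Si](C)(C)[C:9]#[CH:8]`

Look first at what sits on the reacting atoms. C9 carries the trimethylsilyl group and C8 carries a single hydrogen. In the other molecule, N5 and O6 are the two ends of a three-atom chain with N3 in the middle. Here is the whole reaction: `[N-:5]=[N+:3]=[O:6].C[Si](C)(C)[C:9]#[CH:8]>>C[Si](C)(C)[c:9]1[n:5][n:3][o:6][cH:8]1`. The step drawn here, read from left to right, is a 1,3-dipolar cycloaddition of nitrous oxide to an alkyne. Which bonds form? O6-C8 is a new bond, and N5-C9 is a new bond. The product is a ring of five atoms, and the trimethylsilyl group stays on C9.

How high should the barrier be? The forecaster reasoned that the linear, very stable dipole would pay a great deal of distortion energy to bend toward the cyclic geometry. It expected poorly matched frontier orbitals to give little in return. The trimethylsilyl group was thought to be no strong activator.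

And the far end of the path? The forecaster reasoned that two new sigma bonds should outweigh the pi bonds consumed. It expected the stable dipole and the weak nitrogen-oxygen bond of the ring to hold the gain back. It still expected the step to run well downhill.

Now let us fix our terms: the setting, unless another is named: electronic energy, ωB97M-V/def2-TZVP//B3LYP-D3(BJ)/def2-SVP, the gas phase, with a barrier measured from the separated molecules. The calculation gives a 26.6 kcal/mol barrier at ωB97M-V/def2-TZVP//B3LYP-D3(BJ)/def2-SVP in the gas phase, in electronic energy, above the separated molecules. The blind forecast of 30.0 kcal/mol for the barrier in electronic energy above the separated molecules at ωB97M-V/def2-TZVP//B3LYP-D3(BJ)/def2-SVP in the gas phase came out 3.4 kcal/mol too high.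

From where do you count, though? The two partners can also sit together in a complex, and that minimum gives you a second starting point. The same saddle point then carries a 29.8 kcal/mol barrier at ωB97M-V/def2-TZVP//B3LYP-D3(BJ)/def2-SVP in the gas phase, in electronic energy, above the complex of the two partners. Now turn to the level at which the geometries were optimised. How far apart do the two zeros lie there? Counted from the complex of the two partners the barrier in electronic energy at B3LYP-D3(BJ)/def2-SVP in the gas phase is 4.8 kcal/mol higher than counted from the separated molecules. Keep basis-set superposition in mind: with a double-zeta basis, partners that sit close use each other's basis functions, so the complex and the saddle point both come out a few kcal/mol too low relative to the separated molecules.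

Next, leave the zero alone and change the method on fixed structures. What do you get? With the saddle point and the minima on both sides kept as optimised at B3LYP-D3(BJ)/def2-SVP, the barrier in electronic energy above the separated molecules in the gas phase comes to 21.1 kcal/mol at B3LYP-D3(BJ)/def2-SVP, 19.3 kcal/mol at B3LYP-D3(BJ)/6-31G(d), 23.9 kcal/mol at PBE0-D3(BJ)/def2-TZVP and 26.6 kcal/mol at ωB97M-V/def2-TZVP. And each shift against the geometry's own level? With B3LYP-D3(BJ)/def2-SVP as the reference, B3LYP-D3(BJ)/6-31G(d)//B3LYP-D3(BJ)/def2-SVP gives a barrier, counted from the separated molecules, that is 1.8 kcal/mol lower, in electronic energy in the gas phase. With B3LYP-D3(BJ)/def2-SVP as the reference, PBE0-D3(BJ)/def2-TZVP//B3LYP-D3(BJ)/def2-SVP gives a barrier, counted from the separated molecules, that is 2.8 kcal/mol higher, in electronic energy in the gas phase.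

Where does the step lead? The calculation reaches a -39.4 kcal/mol reaction energy at ωB97M-V/def2-TZVP//B3LYP-D3(BJ)/def2-SVP in the gas phase, in electronic energy, between the separate, relaxed molecules of the two sides. The blind forecast of -32.0 kcal/mol for the reaction energy in electronic energy between the separate, relaxed molecules of the two sides at ωB97M-V/def2-TZVP//B3LYP-D3(BJ)/def2-SVP in the gas phase came out 7.4 kcal/mol too high. The path shows a -36.2 kcal/mol reaction energy at ωB97M-V/def2-TZVP//B3LYP-D3(BJ)/def2-SVP in the gas phase, in electronic energy, between the minima at the two ends of the path. Its geometries give a -34.7 kcal/mol reaction energy at B3LYP-D3(BJ)/def2-SVP in the gas phase, in electronic energy, between the minima at the two ends of the path.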